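In `C(CO[CH3:6])N[CH:7]=[O:8]>>C1CO[CH2:6][C@H:7]([OH:8])N1` the bonds to be made are C6-C7 and O8-H6, the bond to be broken is C6-H6, and C7-O8 drops to a single bond. Steps of two public data sets, computed anew, with the same pattern of forming, breaking and order-changing bonds between the same elements make up its class. The reactant, `[CH3:6]OCCN[CH:7]=[O:8]`, is a formamide carrying a methoxyethyl chain on its nitrogen. C7 is the formyl carbon: it bears O8 through a double bond, one hydrogen and the amide nitrogen. That nitrogen also bears one hydrogen and the first of two methylene carbons, and the second methylene carbon is joined to the ether oxygen. The ether oxygen carries the methyl group, whose carbon is C6, and H6 is one of the three hydrogens on C6. C6 and C7 stand at the two ends of the open chain, and four atoms lie between them: the ether oxygen, the two methylene carbons and the nitrogen. C6 carries no substituent apart from the ether oxygen, and C7 none apart from the amide nitrogen and O8. H6 passes from C6 to O8 in the same step that joins C6 to C7, and at the saddle point C6, C7, O8 and H6 form a ring of four atoms. The amide nitrogen and the ether oxygen stand outside the bonds that change. The product, `[OH:8][C@H:7]1[CH2:6]OCCN1`, holds a new six-membered morpholine ring, closed by C6-C7; C7 now bears a hydroxyl group made of O8 and the former H6 beside the ring nitrogen and is drawn with one configuration, and C6 is a methylene carbon next to the ether oxygen. On geometries from B3LYP-D3(BJ)/def2-SVP throughout: electronic energies in the gas phase, with barriers from the minimum at the reactant end of the path. -2.0 kcal/mol: by so much this step's barrier moves from B3LYP/def2-SVP, 87.0 kcal/mol, to B3LYP-D3(BJ)/def2-SVP, 85.0 kcal/mol. Eight of ten of the 95 steps of its class computed alike show a move between -1.4 kcal/mol and 0.0 kcal/mol, with a median of -0.5 kcal/mol: this step lies under the lower end of that span. The class's median move, -0.5 kcal/mol, is small: what counts on a next step of this class computed alike is the allowance: the barrier at B3LYP/def2-SVP with the median added came within 0.9 kcal/mol of the barrier at B3LYP-D3(BJ)/def2-SVP in eight of ten or more of these steps. For this step the sum did not come within the allowance: 86.5 kcal/mol, 1.5 kcal/mol from its barrier at B3LYP-D3(BJ)/def2-SVP; taken as it is, the barrier at B3LYP/def2-SVP misses that at B3LYP-D3(BJ)/def2-SVP by 2.0 kcal/mol; this step is one of the 95 steps counted.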